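`CC(C)(c1ccoc1)[C:4]#[CH:3].C1CO[BH:8]O1`

Reacting atoms, starting at the alkyne end: C3 is the terminal alkyne carbon and carries one hydrogen, with C4 as its triple-bonded partner. C4 has no hydrogen; its other neighbour is a quaternary carbon holding two methyl groups and a furan ring, joined through a ring carbon that has no bond to the furan oxygen. That furan ring has five atoms, four carbons and one oxygen. In the other molecule, B8 sits in a five-membered ring with two oxygens and two methylene carbons, and its third substituent is H8. Both oxygens are bonded directly to B8, and the two methylene carbons link them to each other. The whole step as drawn: `CC(C)(c1ccoc1)[C:4]#[CH:3].C1CO[BH:8]O1>>CC(C)(c1ccoc1)/[CH:4]=[CH:3]/[B:8]1OCCO1`.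

The step drawn here, read from left to right, is a hydroboration of an alkyne by a free monomeric borane, boron and hydrogen adding to one side over four centres.

Two bonds form and one breaks: C3-B8 forms, C4-H8 forms, B8-H8 breaks. C3-C4 is drawn triple in `[CH:3]#[C:4]C(C)(C)c1ccoc1` and double in `CC(C)(/[CH:4]=[CH:3]/[B:8]1OCCO1)c1ccoc1`. In the product, C3 bears B8 and its own hydrogen, C4 bears the former H8 and the quaternary carbon, and the boron ring and the quaternary carbon stand trans across the double bond as drawn.

Both barriers are electronic energies in the gas phase, counted from the separated molecules, on geometries from B3LYP-D3(BJ)/def2-SVP. At M06-2X/def2-TZVP this step's barrier is 30.9 kcal/mol, at ωB97M-V/def2-TZVP 30.0 kcal/mol: a move by -0.9 kcal/mol. For that change the class's median is -0.7 kcal/mol over 126 steps computed alike; eight of ten lie between -1.6 kcal/mol and -0.2 kcal/mol; this step lies inside that span. The class's median move, -0.7 kcal/mol, is smaller than the allowance, so it is the allowance that counts; the ωB97M-V/def2-TZVP barrier of a next step computed alike is estimated from its M06-2X/def2-TZVP barrier by adding the class's median, and 0.9 kcal/mol is the allowance: of the steps counted, eight of ten or more bear that out. Left as they are, this step's two barriers are 0.9 kcal/mol apart; with the median added the sum reads 30.2 kcal/mol and misses by 0.2 kcal/mol: within the allowance. This step does not belong to the 126 steps counted.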